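`c1ccc([N-:7][N+:8]#[CH:6])cc1.COC(=O)OC[C:3]#[CH:9]>>COC(=O)OC[c:3]1[cH:6][n:8][n:7](-c2ccccc2)[cH:9]1`

`Cl[C:6]#[N+:8][N-:7]c1ccccc1.COC(=O)OC[C:3]#[CH:9]>>COC(=O)OC[c:3]1[c:6](Cl)[n:8][n:7](-c2ccccc2)[cH:9]1`

As drawn, from left to right, either reaction is a 1,3-dipolar cycloaddition of a nitrile imine to an alkyne.

The single change between the two structures lies in the nitrile imine: the hydrogen member has a hydrogen atom on C6, and the chloro member has a chlorine atom there. The rest of each drawing is identical. In both nitrile imines, C6 is triply bonded to N8, which carries the formal positive charge, and N8 is singly bonded to N7, which carries the formal negative charge and a phenyl ring. The partner in both members is one molecule, a terminal alkyne with the triple bond C3-C9. C9 bears a hydrogen atom, and C3 bears a methylene group joined through oxygen to a methyl carbonate. In both reactions two new bonds form, C6-C3 and N7-C9, and no bond breaks as drawn. C6-N8 and C3-C9, each drawn triple in the reactants, stand in the product as bonds of a five-membered ring that runs through C3, C6, N8, N7 and C9. The varied group sits directly on C6, an atom of a new bond, and stays there in the product. Each product is a pyrazole with the phenyl ring on N7, the methylene group on C3 and a hydrogen atom on C9.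

A barrier means, for both members, the height above the separated molecules; all barriers here are electronic energies in the gas phase; no lower barrier is named where the two lie within 1.0 kcal/mol; both levels use one set of geometries, optimised at B3LYP-D3(BJ)/def2-SVP. The hydrogen member's barrier stands at 9.2 kcal/mol and the chloro member's at 5.6 kcal/mol at M06-2X/def2-TZVP: the two lie 3.6 kcal/mol apart, and the chloro member has the lower barrier. At ωB97M-V/def2-TZVP, the hydrogen member has a barrier of 7.5 kcal/mol and the chloro member one of 3.8 kcal/mol; between the two lies a gap of 3.7 kcal/mol, the chloro member being the lower. The barriers move by -1.7 kcal/mol for the hydrogen member and by -1.8 kcal/mol for the chloro member between M06-2X/def2-TZVP and ωB97M-V/def2-TZVP; the gap, the chloro member's barrier less the hydrogen member's, goes from -3.6 kcal/mol to -3.7 kcal/mol: a move of 0.1 kcal/mol. For the 97 pairs counted in this class, which 120 reactions make up, by size, the median move is 1.6 kcal/mol for a barrier and 0.2 kcal/mol for a gap, and eight gaps of ten move by 0.6 kcal/mol or less; of the 60 pairs whose gap is called at M06-2X/def2-TZVP, the order at ωB97M-V/def2-TZVP is the same in 56, the reverse in none and too close to call in 4; the count takes in this pair too. With a further pair of the class in view, carry the gap over from M06-2X/def2-TZVP to ωB97M-V/def2-TZVP unchanged and allow 0.6 kcal/mol, which covers eight cases of ten; a barrier by itself moves by 1.6 kcal/mol in the median, at least twice as far as a gap (0.2 kcal/mol); these numbers leave aside how near either level comes to the truth. This pair's gap moves by 0.1 kcal/mol, within the allowance of 0.6 kcal/mol; and the order stands: the lower barrier is the chloro member's at M06-2X/def2-TZVP and at ωB97M-V/def2-TZVP.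

How often such an estimate holds was counted on some computed cases of the class; for further cases it may hold less often.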